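Begin at the reactant end of the path, before any bond has started to change. What molecule stands there? It is `C[C@@:8]1([CH:9]=O)[CH:5]=[CH:3][CH:7]=[C:1]1C(F)F`. Its ring holds five carbon atoms, which run C8, C5, C3, C7, C1 and close from C1 back to C8. The ring's two double bonds are C5-C3 and C7-C1. C8 is the one ring carbon with four single bonds: it bears a methyl group and a formyl group, whose carbon is C9, and it is joined to its two ring neighbours, C5 and C1.

What stands at the other end of the path? It is `C[C:8]1=[C:1](C(F)F)[CH:7]=[CH:3][C@H:5]1[CH:9]=O`. The ring of five carbon atoms is still there, but its double bonds are now C8-C1 and C3-C7. The formyl group sits on C5, and C5 is now the one ring carbon with four single bonds.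

As drawn, from left to right, this step is a [1,5]-sigmatropic shift of an acyl group around a cyclopentadiene ring.

Which bonds form and which break? C9-C5 forms, as a new bond between the formyl carbon and the ring. C9-C8 breaks. C8 and C5 are neighbours in the ring, so the formyl group moves from one ring carbon to the next. C9 keeps its hydrogen and its oxygen throughout.

What happens to the bonds of the ring? C8-C1 rises to a double bond, and so does C3-C7. C5-C3 drops to a single bond, and so does C7-C1. All four changes can be read off the two drawn structures, and they belong to the same step as the move of the formyl group.

What do the reacting atoms bear beyond the formyl group? C8 carries its methyl group at both ends of the path. C5 carries one hydrogen at both ends. C1, the other ring neighbour of C8, carries a difluoromethyl group, with two fluorine atoms and one hydrogen on its carbon. C3 and C7 carry one hydrogen each. As drawn, C8 is a stereocentre in the reactant, and C5 is one in the product.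

At B3LYP-D3(BJ)/def2-SVP in the gas phase: electronic energies, counted from the minimum at the reactant end of the path; a bond's progress is the share made of its change in Wiberg bond order between the path's two ends. 14.7 kcal/mol up to the saddle point, +1.6 kcal/mol from end to end of the path. The saddle point in numbers: C9-C5 1.87 Å (bond order 0.45) and C9-C8 1.90 Å (bond order 0.41).

At the saddle point the two forming and breaking bonds have come 51% of their way on the mean; its class, 97 steps computed alike, has a median of 50%, with eight of ten from 48% to 52%: this step lies at the upper edge of that span, within a point of its end. Halved at the median of their reaction energies, -1.7 kcal/mol, these steps show a median of 49% at the saddle points of the half with the lower reaction energies and of 50% in the other half: within a point of each other: in this class the two halves do not part; this step is of the half with the higher reaction energies. Three classes, computed alike and ordered by their median reaction energies, each with that median and, behind it, the median of how far the bonds have come at its saddle points: a 1,3-dipolar cycloaddition of a nitrile oxide to an alkene, 1,474 steps: -34.6 kcal/mol, 26%; a four-electron ring opening of a 2H-oxete, 210 steps: -27.6 kcal/mol, 48%; this step's class, 97 steps: -1.7 kcal/mol, 50%. A next step of this step's class has 2 points to allow for around the class's median: eight of ten or more of its steps keep within that. At the more reliable ωB97M-V/def2-TZVP the median reaction energy for the 1,3-dipolar cycloaddition of a nitrile oxide to an alkene would be about -45 kcal/mol in place of -34.6 kcal/mol.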